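The forecaster could see the drawn structures and the bonds that change, and it could see no number of the calculation: no energy, no distance, no bond order. The reaction as drawn is `c12cc(-c3cc(NC(=O)c4cccc(F)c4)ncc3)[nH]c2[C@@]2(CNC1=O)CCC[N:4](C2)CCC[CH2:2][Br:1]>>C1C[N+:4]2(C[C@]3(C1)c1c(cc([nH]1)-c1ccnc(c1)NC(c1cccc(c1)F)=O)C(=O)NC3)[CH2:2]CCC2.[Br-:1]`. As drawn, the step is a cyclisation in which an amine drives out bromide from its own chain. The reactant holds a six-membered ring with a tertiary nitrogen, and that nitrogen bears a four-carbon chain whose last carbon carries bromine. In the product the same nitrogen is quaternary and positively charged, a new five-membered ring stands on it, and bromide has left as an anion. Two bonds change: N4-C2 forms and C2-Br1 breaks.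

The forecaster reasoned that two neutral groups would become an ion pair with bare charges in the gas phase, and that this charge separation would be the main source of the barrier. It argued that the tether, the five-membered closure, the primary carbon C2 and bromide as leaving group would lower the barrier compared with an intermolecular case. It judged N4 to be a reasonably nucleophilic amine. A weak contact from a nearby N-H hydrogen to the departing bromide might lower the barrier further, and the attraction within the developing ion pair should help too. The forecaster concluded that these effects would offset the charge separation only in part, and it fixed a figure for the barrier. The forecaster expected C2-Br1 to be stretched well beyond its normal length at the transition state. It expected N4-C2 to be fairly formed there and to remain longer than the final bond.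

Behind the structures and energies stands OrbMol v2, which is a neural network potential. The zero is the starting minimum, in gas-phase free energy (Grimme's treatment of low modes, at 298 K and 1 atm). The calculation gives a 29.9 kcal/mol barrier for the ring closure. The blind guess of 24.0 kcal/mol for the barrier ended up 5.9 kcal/mol too low. The same step has a 7.5 kcal/mol reaction energy, between the two end minima, the products lying together as an ion pair. The barrier belongs to a single starting conformer.

Now the geometry and the bonding of the reacting atoms. Wiberg bond orders come from GFN2-xTB. The transition state has a bond order of 0.37 for N4-C2 at the saddle and a bond order of 0.51 for C2-Br1. For the nitrogen-carbon bond, the product gives the reference, with N4-C2 at 1.54 Å in the path's last minimum. The transition state shows an N4-C2 length of 1.99 Å in the transition structure. The guess of 2.05 Å for N4-C2 turned out 0.06 Å too long. For the bond to bromine, the reactant has C2-Br1 at 1.95 Å at the path's reactant end. The optimised transition state has a C2-Br1 length of 2.56 Å in the transition structure. The guess of 2.55 Å for C2-Br1 ended up 0.01 Å too short. The potential mimics ωB97M-V in def2-TZVPD. The reaction energy is uphill only because nothing solvates the ions in the gas phase: in a polar solvent such a ring closure runs downhill, to the ammonium salt.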